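`C[C@H:4](c1ccoc1)[OH:1].C1C[C:5](=[O:8])C1>>C[C:4](c1ccoc1)=[O:1].C1C[CH:5]([OH:8])C1`

`C[C@H:4](c1ncco1)[OH:1].C1C[C:5](=[O:8])C1>>C[C:4](c1ncco1)=[O:1].C1C[CH:5]([OH:8])C1`

One class holds both reactions shown: taken from left to right as drawn, either one is an uncatalysed transfer of two hydrogens from an alcohol to a carbonyl group.

Single change first: the ring on C4, a 3-furyl group in the 3-furyl member and an oxazol-2-yl group in the oxazol-2-yl member. Left-hand side of each: the secondary alcohol, where C4 carries O1 with H1 on it, plus H4, a methyl group and that ring, and beside it cyclobutanone, with C5 double-bonded to O8. Right-hand side of each: the methyl ketone carrying that ring, and cyclobutanol. The bond changes are the same in both members. New on the right: H4-C5 and H1-O8. Gone on the right: H4-C4 and O1-H1. C4-O1 rises to a double bond, and C5-O8 drops to a single bond. Now the changed group. On both sides it sits directly on C4, an atom whose bonds change, and it belongs to the molecule holding C4 and O1. C5 and O8 lie in the other molecule, further off. Note for later: the ring atom bonded to C4 is a carbon in both groups; in the oxazol-2-yl group it stands between the ring oxygen and the ring nitrogen, and in the 3-furyl group it has no bond to the ring oxygen.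

Only the medium changes; the reaction energies stay electronic and at B3LYP-D3(BJ)/def2-SVP; both reaction energies are defined alike: the difference between the separate, relaxed molecules of the two sides, with the left-hand side subtracted; the four numbers rest on the structures optimised in the gas phase; two reaction energies within 1.0 kcal/mol of each other are too close to call; otherwise the more negative one is named as the lower.

The 3-furyl member has a reaction energy of -2.6 kcal/mol in the gas phase, the oxazol-2-yl member one of 2.2 kcal/mol, so that the 3-furyl member lies 4.8 kcal/mol lower.

The reaction energies in a conductor-like polarizable continuum model of acetonitrile are -3.1 kcal/mol (the 3-furyl member) and 0.9 kcal/mol (the oxazol-2-yl member); the difference comes to 4.0 kcal/mol, and the lower value belongs to the 3-furyl member.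

The oxazol-2-yl member's reaction energy less the 3-furyl member's equals the energy of an exchange on paper, in which the oxazol-2-yl member's reaction runs forwards and the 3-furyl member's backwards.

The step from the gas phase to the conductor-like model of acetonitrile changes the reaction energy of the 3-furyl member by -0.5 kcal/mol and that of the oxazol-2-yl member by -1.3 kcal/mol; the difference was +4.8 kcal/mol and becomes +4.0 kcal/mol: a change of 0.8 kcal/mol.

For this class the count runs over 242 pairs, which draw on 215 reactions: 0.5 kcal/mol is the median size of a difference's change, 0.8 kcal/mol that of a reaction energy's shift; in eight pairs out of ten the change is 1.1 kcal/mol or less; for the 153 pairs that can be ranked in the gas phase, the ranking in the conductor-like model of acetonitrile is the same in 143, reversed in none and too close to call in 10; that count includes this pair.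

Looking ahead to the next pair of this class, the difference in the conductor-like model of acetonitrile can be put equal to the one in the gas phase, a rule that is off by 1.1 kcal/mol or less eight times out of ten; of the 153 ranked pairs the ranking survives in 143; one reaction energy alone shifts by 0.8 kcal/mol in the median, more than the 0.5 kcal/mol of a difference but short of double; the counts compare one setting with the other and give no verdict on the continuum model.

Carried over unchanged, this pair's difference would be off by 0.8 kcal/mol, within the 1.1 kcal/mol allowed; the 3-furyl member stays the lower member, in the gas phase and in the conductor-like model of acetonitrile.

How often such an estimate holds was counted on some computed cases of the class; for further cases it may hold less often.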